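In `C[S@@:9](=[O:5])[C:8]1([CH3:7])CCCCCC1>>C[S:9][OH:5].C1CCC[C:8](=[CH2:7])CC1`, the bond to be made is H7-O5, and the bonds to be broken are H7-C7 and C8-S9. As drawn, from left to right, this step is a sulfoxide syn elimination. The left side is a single molecule, a sulfoxide. Its ring has seven carbon atoms. S9 carries a methyl group, the doubly bound O5 and the ring carbon C8, and the drawing fixes the configuration at S9. Besides S9 and its two ring neighbours, C8 carries the methyl carbon C7, whose three hydrogens include H7; C8 itself bears no hydrogen. The right side holds two molecules. One is methanesulfenic acid, in which S9 carries a methyl group and a singly bound O5, and O5 carries the former H7; no configuration is drawn at S9 on this side. The other is methylenecycloheptane, in which C8 is the ring carbon of the alkene and C7 is its methylene end, with two hydrogens. C7-C8 rises to a double bond. Reaction energies are differences between the separate, relaxed molecules of the two sides; both levels are run on one set of geometries, from B3LYP-D3(BJ)/def2-SVP; all energies are electronic energies in the gas phase. This step's reaction energy reads 16.9 kcal/mol at M06-2X/def2-TZVP and 18.7 kcal/mol at ωB97M-V/def2-TZVP; the shift is +1.8 kcal/mol. Among the 121 steps counted for this class, the median shift is +1.9 kcal/mol and eight of ten fall between +1.5 kcal/mol and +2.4 kcal/mol; not among those counted, this step lies inside that span. For a further step of this class, the reaction energy at ωB97M-V/def2-TZVP is estimated as the one at M06-2X/def2-TZVP plus 1.9 kcal/mol, with a margin of 0.5 kcal/mol (how far that span reaches from its median); such a margin covers the move from one level to the other and says nothing of the error left at the second. On this step: 16.9 kcal/mol plus 1.9 kcal/mol gives 18.8 kcal/mol, where ωB97M-V/def2-TZVP gives 18.7 kcal/mol, 0.1 kcal/mol away, inside the margin; if the 1.9 kcal/mol is left out, the gap comes to 1.8 kcal/mol.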